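Where on its path does the saddle point of this step lie, and how does that place stand among the steps of its class?

The step is drawn as `CO[C:2](=O)[C@:9]1(C)[CH:3]=[CH:1][CH:4]=[C:8]1C(F)F>>CO[C:2](=O)[C@:8]1(C(F)F)[C:9](C)=[CH:3][CH:1]=[CH:4]1`. In the reactant, C9 carries a methyl group and the ester group, whose carbonyl carbon is C2 and whose single-bonded oxygen bears a methyl group of its own. Next to C9 stands C8, which carries a difluoromethyl group and is doubly bonded to C4. On its other side C9 is bonded to C3, which carries one hydrogen, and C3 is doubly bonded to C1. C1 and C4 also carry one hydrogen each, and they are joined by a single bond. The ring of the reactant has five carbon atoms and two double bonds. Of the ring atoms, C9 has four carbon neighbours and is the stereocentre of the reactant.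

The step drawn here, read from left to right, is a [1,5]-sigmatropic shift of an acyl group around a cyclopentadiene ring.

The group that moves is the ester group, and its point of attachment is C2. C2-C9 breaks and C2-C8 forms, so C2 passes from the ring carbon that bears the methyl group to the neighbouring ring carbon that bears the difluoromethyl group. One bond forms in this way and one breaks. The ring double bonds change places in the same step. C9-C3 rises to a double bond and C4-C1 rises to a double bond. C8-C4 drops to a single bond and C1-C3 drops to a single bond. The methyl group stays on C9 and the difluoromethyl group stays on C8. In the product, C8 carries the ester group and the difluoromethyl group, has four carbon neighbours and is the stereocentre. C9 now carries the methyl group alone and is doubly bonded to C3, while C4 is doubly bonded to C1. The product ring again has five carbon atoms and two double bonds, and the product is an isomer of the reactant.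

How far a bond has come means the share that it has made of its change in Wiberg bond order between the path's two ends; energies are electronic, at B3LYP-D3(BJ)/def2-SVP, in the gas phase, counted from the minimum at the reactant end of the path. 29.3 kcal/mol is the barrier, -0.6 kcal/mol the reaction energy. The saddle point in numbers: C2-C8 1.85 Å (bond order 0.46) and C2-C9 1.86 Å (bond order 0.45). There the two forming and breaking bonds have come 51% of their way on the mean; in its class, 97 steps computed alike, the median is 50% and eight of ten lie between 48% and 52%: this step lies at the upper edge of that span, within a point of its end. Up to a reaction energy of -1.7 kcal/mol, their median, these steps make up the half with the lower reaction energies, with saddle points at a median of 49%; the other half at 50%: within a point of each other: in this class the two halves do not part; this step is of the half with the higher reaction energies. Three classes, computed alike and ordered by their median reaction energies, each with that median and, behind it, the median of how far the bonds have come at its saddle points: a 1,3-dipolar cycloaddition of an azomethine ylide to an alkyne, 123 steps: -67.2 kcal/mol, 21%; a rearrangement of an isocyanide to a nitrile, 195 steps: -19.3 kcal/mol, 61%; this step's class, 97 steps: -1.7 kcal/mol, 50%. In this step's class the bonds have come within 2 points of the class's median in eight of ten or more of the steps: so much to allow for on a next step of the class.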